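On the two reacting carbons of `[H]/N=[C:4]1/C[CH:6]1[NH2:1]>>[H]/N=[CH:4]/C[C-:6]=[NH2+:1]` the drawing places an amino group, N1, and a hydrogen, H6, on C6, while C4 next to it carries a doubly bonded imine nitrogen that bears one hydrogen. In this step a carbon-hydrogen bond forms, a carbon-carbon bond breaks, a carbon-hydrogen bond breaks and a carbon-nitrogen single bond becomes a double bond; the steps of its class, steps that start from one molecule, taken from two public data sets and computed anew, all share this pattern of bonds between the same elements. Of a structure only the changing bonds, and which of them have an atom in common, decide on membership; 10 non-hydrogen atoms is the largest member's size.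

The reactant, `[H]/N=[C:4]1/C[CH:6]1[NH2:1]`, is a single molecule built on a ring of three carbons. C4 and C6 are two of them, joined directly by C6-C4, and the third is an unlabelled methylene carbon bonded to both. The imine group stands outside the ring on C4, which carries no hydrogen in the reactant. C6 has four neighbours as drawn: C4, the methylene carbon, N1 and H6.

Four bonds are involved in the step. C6-C4 breaks, and the ring of three carbons opens. C6-H6 breaks and C4-H6 forms, and at the saddle point C4, C6 and H6 form a three-membered ring, with N1 lying outside it. C6-N1 rises to a double bond.

The product, `[H]/N=[CH:4]/C[C-:6]=[NH2+:1]`, is an open chain in which the methylene carbon links C4 and C6. C4 now bears the former H6 beside its imine nitrogen. C6 now bears a formal negative charge, and N1, doubly bonded to C6, bears a formal positive charge along with its two hydrogens.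

Measured from the minimum at the reactant end of the path, the two barriers share one level, B3LYP-D3(BJ)/def2-SVP, which also gave geometries and harmonic frequencies; the gas counts as ideal, 1 atm, 298.15 K; in this class one molecule passes through the saddle point. Three terms lead from the electronic barrier to the free energy of activation: zero-point energy, thermal enthalpy, and minus the temperature times the entropy, each as a change. This step's barrier is 64.2 kcal/mol in electronic energy and 61.1 kcal/mol in free energy: a correction of -3.1 kcal/mol. The class is counted over 89 steps: their median correction is -5.5 kcal/mol, and four in five of them fall between -6.4 kcal/mol and -4.3 kcal/mol; the step told here lies over that range. On a further step of the class take 5.5 kcal/mol off the electronic barrier and keep a margin of 1.2 kcal/mol: that held in at least four of five counted steps. 64.2 kcal/mol less 5.5 kcal/mol leaves 58.7 kcal/mol; computed: 61.1 kcal/mol; the gap, 2.4 kcal/mol, lies outside the margin.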